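Which groups sit on the reacting atoms, as drawn? The left side holds `[CH:7]#[N+:9][S-:2]` and `CC[C:5](C1CC1)=[O:4]`; the right side holds `CC[C@:5]1(C2CC2)[S:2][N:9]=[CH:7][O:4]1`. The step drawn here, read from left to right, is a 1,3-dipolar cycloaddition of a nitrile sulfide to a carbonyl group.

What does each starting molecule carry? In the nitrile sulfide, C7 bears one hydrogen and a triple bond to N9, and N9 links it to S2. N9 carries the formal positive charge and S2 the formal negative charge. The other molecule is a ketone: C5 bears the carbonyl oxygen O4, an ethyl group and a cyclopropyl group.

Which bonds are new on the product side? Two bonds form: C7-O4 and S2-C5. No bond breaks as drawn. O4-C5 drops to a single bond, and C7-N9, a triple bond on the left, stands as a double bond on the right.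

What is the product? It is one neutral molecule with a five-membered ring of one oxygen, one sulfur, one nitrogen and two carbons. Around the ring the order is O4, C7, N9, S2, C5. C5 bears four different groups: O4, S2, the ethyl group and the cyclopropyl group. It is drawn with one definite configuration.

The energies are electronic, in the gas phase; the geometries come from B3LYP-D3(BJ)/def2-SVP and stay the same at both levels; reaction energies are differences between the separate, relaxed molecules of the two sides. From B3LYP/def2-SVP to B3LYP-D3(BJ)/def2-SVP this step's reaction energy goes from -22.4 kcal/mol to -30.9 kcal/mol; that is a shift of -8.5 kcal/mol. In this class, with 63 steps counted, the shift has its median at -7.3 kcal/mol; -9.4 kcal/mol to -5.6 kcal/mol holds eight of ten; among those counted, this step lies inside that span. For a further step in this class, the reaction energy at B3LYP-D3(BJ)/def2-SVP is estimated as the one at B3LYP/def2-SVP less 7.3 kcal/mol, allowing 2.1 kcal/mol, that span's farthest reach from its median; such a margin covers the move from one level to the other and says nothing of the error left at the second. Worked on this step, -22.4 kcal/mol less 7.3 kcal/mol makes -29.7 kcal/mol, where B3LYP-D3(BJ)/def2-SVP gives -30.9 kcal/mol, a gap of 1.2 kcal/mol, inside the margin.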